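How high is the barrier for `C[C:4](CC1CCC1)=[O+:1][BH3-:6]>>C[C@H:4](CC1CCC1)[O:1][BH2:6]`, and what does its transition state look like?

The forecaster reasoned that a charge-separated adduct should collapse into a neutral product with a strong boron-oxygen bond. It reasoned that the step should run strongly downhill. The forecaster judged that the methyl and cyclobutylmethyl groups on the carbonyl carbon would act as simple alkyl groups. It expected neither group to conjugate with the carbonyl. The forecaster concluded that C4 should stay a reasonably good hydride acceptor once boron had activated the oxygen. The hydrogen on boron was thought to be quite nucleophilic, and the carbonyl was thought to be quite electrophilic. The forecaster reasoned that the intrinsic barrier should be low, and that the main cost should be bringing the hydrogen over to carbon. The forecaster inferred an early transition state from the strongly exothermic step and the good hydride donor. It expected B6-H6 to be stretched and H6-C4 to be still long at that point. The forecaster guessed a figure for each of those two lengths and for the barrier above the adduct.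

Now let us read the drawing for ourselves, slowly. In the adduct, O1 is bound to B6 and doubly bound to C4, with a formal positive charge on O1 and a formal negative charge on B6. B6 carries H6 and two further hydrogens. Across the arrow, H6 ends up on C4, C4-O1 drops to a single bond, and both formal charges are gone.

The step drawn here, read from left to right, is a hydride shift from boron to carbon in the Lewis adduct of a borane and a carbonyl compound.

For the numbers we turn to the calculation, and we will take it one item at a time, each number together with what became of the forecast for it. Begin with the bond that breaks, B6-H6. The path opens with B6-H6 at 1.23 Å at the reactant end of the path. Then comes B6-H6 at 1.23 Å at the transition state. The forecast of 1.35 Å for B6-H6 is 0.12 Å longer than the calculated value.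

The bond to watch next is H6-C4, the new one. The calculation places H6-C4 at 2.16 Å. The forecast of 1.45 Å for H6-C4 is 0.71 Å shorter than the calculated value. The path closes with H6-C4 at 1.10 Å at the product end of the path.

With both distances in hand, we can turn to the height of the climb. What follows is electronic energy at ωB97M-V/def2-TZVP on geometries from B3LYP-D3(BJ)/def2-SVP in the gas phase wherever nothing else is named, with each barrier counted from the minimum at the reactant end of the path. Keeping the structures of the saddle point and of the minima on both sides as B3LYP-D3(BJ)/def2-SVP gave them, the barrier in electronic energy above the minimum at the reactant end of the path in the gas phase is 16.8 kcal/mol at B3LYP-D3(BJ)/def2-SVP, 15.1 kcal/mol at M06-2X/def2-TZVP, 16.7 kcal/mol at ωB97X-D/def2-SVP, 15.7 kcal/mol at ωB97X-D/def2-TZVP and 15.1 kcal/mol at ωB97M-V/def2-TZVP. The blind forecast of 9.0 kcal/mol for the barrier in electronic energy above the minimum at the reactant end of the path at ωB97M-V/def2-TZVP//B3LYP-D3(BJ)/def2-SVP in the gas phase lies 6.1 kcal/mol under the calculated value. The step as a whole comes with a reaction energy of -30.5 kcal/mol in electronic energy between the minima at the two ends of the path at ωB97M-V/def2-TZVP//B3LYP-D3(BJ)/def2-SVP in the gas phase.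

Now for your second question, the look of the saddle point. The charges are IAO charges and the bond orders are of Wiberg's kind, in the IAO basis, at B3LYP-D3(BJ)/def2-SVP. Take the three atoms in play, one end of the comparison at a time. The path opens with B6 with a charge of -0.27 e at the reactant end of the path, H6 with a charge of -0.04 e and C4 with a charge of 0.42 e. Set beside those stand B6 with a charge of -0.20 e at the transition state, H6 with a charge of -0.03 e and C4 with a charge of 0.47 e.

Bond orders come next. The two drawn changes stand at a bond order of 0.91 for B6-H6 and a bond order of 0.04 for H6-C4. Around O1, the calculation has a bond order of 1.50 for C4-O1 and a bond order of 0.50 for B6-O1.

Those orders can be put on a scale from one end of the path to the other. B6-H6 stands at 5% of its change in bond order, and H6-C4 stands at 2% of its change in bond order. On average the two forming and breaking bonds stand at 4% of their change in bond order. At the transition state, B6-H6 and H6-C4 are about equally far along. Along the path the bonds change in one stage. The blind forecast that the transition state would be early holds: this is an early transition state.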